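`C[SiH:8](C)[O:5]/[CH:6]=[CH:4]\[CH:9]=[N:1]\c1ccccc1`

How far does the barrier of this step depend on the calculation behind it, and what should I allow for on a next step of its kind?

Start with the groups at the reacting atoms. Si8 carries two methyl groups, one hydrogen and a bond to O5. O5 stands on C6, and C6 is double-bonded to C4. At the other end of the chain, N1 carries a phenyl group and is double-bonded to C9, and C9 is joined to C4. The reaction as drawn is `C[SiH:8](C)[O:5]/[CH:6]=[CH:4]\[CH:9]=[N:1]\c1ccccc1>>C[SiH:8](C)[N:1](c1ccccc1)/[CH:9]=[CH:4]\[CH:6]=[O:5]`. The step drawn here, read from left to right, is a 1,5-shift of a silyl group from oxygen to nitrogen. The five atoms O5, C6, C4, C9 and N1 form an open chain, with the silyl group on O5 at one end and the bare N1 at the other. N1-Si8 forms and O5-Si8 breaks. Along the chain, N1-C9 drops to a single bond, C9-C4 rises to a double bond, C4-C6 drops to a single bond, and C6-O5 rises to a double bond. What is new in the product is a nitrogen with three single bonds, to silicon, phenyl and C9, and an aldehyde group in which O5 bears no silicon.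

Gas phase, electronic energies, barriers from the reactant at its lowest located minimum; the geometries come from B3LYP-D3(BJ)/def2-SVP. From B3LYP-D3(BJ)/def2-SVP to B3LYP-D3(BJ)/def2-TZVP this step's barrier goes from 7.0 kcal/mol to 8.2 kcal/mol: by +1.2 kcal/mol. For that change the class's median is +1.1 kcal/mol over 64 steps computed alike; eight of ten lie between +0.7 kcal/mol and +3.0 kcal/mol; this step lies inside that span. The class's median move, +1.1 kcal/mol, is smaller than the allowance, so it is the allowance that counts; for a next step of this class computed alike, add the class's median to its barrier at B3LYP-D3(BJ)/def2-SVP and allow 1.9 kcal/mol either way for the barrier at B3LYP-D3(BJ)/def2-TZVP: it held in eight of ten or more of these steps. Taken as it is, this step's barrier at B3LYP-D3(BJ)/def2-SVP misses the one at B3LYP-D3(BJ)/def2-TZVP by 1.2 kcal/mol; the class's median added gives a sum of 8.1 kcal/mol, 0.1 kcal/mol away: within the allowance. This step is one of the 64 steps counted.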